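In `COC(=O)C[C:9]#[N+:2][S-:5].CC(=O)[C:4]#[CH:1]>>COC(=O)C[c:9]1[n:2][s:5][cH:1][c:4]1C(C)=O`, the bonds that have to be made are C9-C4 and S5-C1, and no bond is broken outright. The step drawn here, read from left to right, is a 1,3-dipolar cycloaddition of a nitrile sulfide to an alkyne.

The nitrile sulfide `COC(=O)C[C:9]#[N+:2][S-:5]` carries its three reacting atoms in a row: C9 is triply bonded to N2, and N2 is singly bonded to S5. As drawn, N2 bears a formal positive charge and S5 a formal negative charge. The remaining substituent of this chain stands on C9: a methylene group, which in turn bears a methyl ester. The ester carbonyl carbon is therefore one atom removed from C9. The alkyne `[CH:1]#[C:4]C(C)=O` supplies the other two reacting atoms, C4 and C1, joined by a triple bond. C1 is the terminal carbon and bears a hydrogen. C4 bears an acetyl group, so the ketone carbonyl carbon is attached directly to this end of the alkyne.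

The labels fix the pairing of the ends. C9, the carbon with the methylene group, is joined to C4, the carbon with the acetyl group. S5, the negatively charged end of the nitrile sulfide, is joined to C1, the carbon with the hydrogen. C9-N2 and C4-C1, each a triple bond on the left of the arrow, are no longer triple bonds on the right, where both belong to a ring. The product `COC(=O)C[c:9]1[n:2][s:5][cH:1][c:4]1C(C)=O` contains a new five-membered isothiazole ring, closed by the two new bonds, and the formal charges on N2 and S5 are gone.

Both barriers are electronic energies in the gas phase, counted from the complex of the two partners, on geometries from B3LYP-D3(BJ)/def2-SVP. Counted from the separated molecules this step's barrier at B3LYP-D3(BJ)/def2-SVP is negative, -3.3 kcal/mol: the two first bind to a complex 13.2 kcal/mol below them, and the saddle point still lies below where they started; so the barriers here count from that complex. One caution: in a basis of this size each partner borrows the other's basis functions once the two are close, which lowers the complex and the transition state by a few kcal/mol against the separated molecules (basis-set superposition). This step's barrier reads 9.9 kcal/mol at B3LYP-D3(BJ)/def2-SVP and 11.9 kcal/mol at ωB97M-V/def2-TZVP, a move by +2.0 kcal/mol. The class's own record, 363 steps computed alike: a median move of +2.1 kcal/mol, eight of ten from +0.8 kcal/mol to +3.1 kcal/mol: this step lies inside that span. The barrier at B3LYP-D3(BJ)/def2-SVP with the class's median added came within 1.3 kcal/mol of the barrier at ωB97M-V/def2-TZVP in eight of ten or more of these steps: allow for as much on a next step of the class. For this step too the sum came within the allowance: 12.0 kcal/mol, 0.1 kcal/mol from its barrier at ωB97M-V/def2-TZVP; with nothing added the two barriers lie 2.0 kcal/mol apart; this step is itself among the 363 steps counted.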